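`C1COC([C:6]#[N+:8][S-:3])O1.FC(F)(F)[C:2]#[CH:5]`

The bonds to be made are C6-C5 and S3-C2, and the bonds that give up order are C6-N8 and C5-C2, in the reaction `C1COC([C:6]#[N+:8][S-:3])O1.FC(F)(F)[C:2]#[CH:5]>>FC(F)(F)[c:2]1[s:3][n:8][c:6](C2OCCO2)[cH:5]1`. The step drawn here, read from left to right, is a 1,3-dipolar cycloaddition of a nitrile sulfide to an alkyne.

The nitrile sulfide is a chain of three labelled atoms, C6, N8 and S3, with a triple bond C6-N8 and a single bond between the nitrogen and the sulfur. N8 carries the formal positive charge and S3 the formal negative charge. C6 bears one substituent, a dioxolane ring, attached through the ring carbon that stands between the two ring oxygens. None of the atoms of that ring carries a label, and its bonds stay as drawn. In the alkyne, the triple bond C5-C2 joins a terminal carbon, C5, which bears one hydrogen, to C2, which bears the trifluoromethyl group. The drawn product fixes the pairing of the ends: the carbon end of the nitrile sulfide, C6, is joined to the hydrogen-bearing carbon C5, and the sulfur end, S3, is joined to the carbon C2 with its trifluoromethyl group.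

The product is an isothiazole, a five-membered ring of one sulfur, one nitrogen and three carbons. Neither C6-N8 nor C5-C2 is drawn as a triple bond in it, and the two formal charges are gone. C6 now bears the dioxolane ring, C5 its hydrogen and C2 the trifluoromethyl group, with S3 bonded to both C2 and N8.

Both barriers are electronic energies in the gas phase, counted from the complex of the two partners, on geometries from B3LYP-D3(BJ)/def2-SVP. From the separated molecules this step's barrier at B3LYP-D3(BJ)/def2-SVP reads 0.6 kcal/mol; they first bind to a complex 7.6 kcal/mol below them, and from that complex the barriers here are counted. One caution: in a basis of this size each partner borrows the other's basis functions once the two are close, which lowers the complex and the transition state by a few kcal/mol against the separated molecules (basis-set superposition). 0.0 kcal/mol: by so much this step's barrier moves from B3LYP-D3(BJ)/def2-SVP, 8.2 kcal/mol, to B3LYP-D3(BJ)/def2-TZVP, 8.2 kcal/mol. Eight of ten of the 363 steps of its class computed alike show a move between -0.4 kcal/mol and +1.0 kcal/mol, with a median of +0.5 kcal/mol: this step lies inside that span. A small median move, +0.5 kcal/mol: what counts on a next step of this class computed alike is the allowance, 0.9 kcal/mol around the barrier at B3LYP-D3(BJ)/def2-SVP with the median added: it held in eight of ten or more of these steps. For this step the sum is 8.7 kcal/mol and the barrier at B3LYP-D3(BJ)/def2-TZVP 8.2 kcal/mol: 0.5 kcal/mol apart, within the allowance; with nothing added the two barriers lie 0.0 kcal/mol apart; this step is one of the 363 steps counted.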